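Looking at `O=[C:4]1[CH2:7][C:2](c2c(F)c(F)c(F)c(F)c2F)=[CH:3][CH2:5][O:1]1>>O=[C:4]=[O:1].Fc1c(F)c(F)c([C:2](=[CH2:7])[CH:3]=[CH2:5])c(F)c1F`, which bonds change, and how high is the barrier?

Two bonds break, C7-C4 and C5-O1, and every other change is one of bond order between atoms already joined. As drawn, from left to right, this step is a retro-hetero-Diels-Alder loss of carbon dioxide from a 3,6-dihydro-2-pyranone to a diene.

The reactant is a six-membered ring, and reading around it gives O1, C4, C7, C2, C3 and C5, with C5 closing back onto O1. C4 is the carbonyl carbon: it carries a doubly bonded oxygen outside the ring and a single bond to the ring oxygen O1. C7 is a methylene group between C4 and C2. C2 carries the pentafluorophenyl group and is joined to C3 by the ring's one carbon-carbon double bond, and C3 bears one hydrogen. C5 is another methylene group, bonded to C3 and to O1. None of the bonds within the pentafluorophenyl group changes between the two sides of the reaction. No atom carries a formal charge, and no hydrogen moves from one atom to another.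

Breaking C7-C4 and C5-O1 frees C4 with both its oxygens. O1-C4 rises to a double bond, and C4 now bears two double bonds to oxygen in carbon dioxide, `O=C=O`. On the carbon side, C7-C2 rises to a double bond, C3-C5 rises to a double bond and C2-C3 drops to a single bond. This gives the diene `[CH2:5]=[CH:3][C:2](=[CH2:7])c1c(F)c(F)c(F)c(F)c1F`, with C7 and C5 as its two methylene ends.

Both barriers are electronic energies in the gas phase, counted from the reactant at its lowest located minimum, on geometries from B3LYP-D3(BJ)/def2-SVP. From M06-2X/def2-TZVP to ωB97M-V/def2-TZVP this step's barrier goes from 48.1 kcal/mol to 46.7 kcal/mol: by -1.4 kcal/mol. Among the 476 steps of its class computed alike the median move is -1.4 kcal/mol; between -1.8 kcal/mol and -0.9 kcal/mol lie eight of ten: this step lies inside that span. A next step of this class computed alike: its barrier at M06-2X/def2-TZVP plus the class's median, give or take 0.5 kcal/mol, is what to expect at ωB97M-V/def2-TZVP: it held in eight of ten or more of these steps. Held against this step: the sum, 46.7 kcal/mol, lies 0.0 kcal/mol from the barrier at ωB97M-V/def2-TZVP, 46.7 kcal/mol: inside the allowance.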